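Let us put the step on the board: `C=C[C:6]#[N+:8][O-:9].FC(F)(F)/[N:1]=[CH:7]/c1ccccc1>>C=C[C:6]1=[N:8][O:9][C@H:7](c2ccccc2)[N:1]1C(F)(F)F`. We begin with what sits around the reacting atoms. C6 carries a vinyl group and is triply bonded to N8, and N8 is joined to O9; as drawn, N8 bears a formal positive charge and O9 a formal negative one. In the other molecule, N1 carries the trifluoromethyl group and is double-bonded to C7, while C7 carries a phenyl ring and one hydrogen. Partner A is `C=C[C:6]#[N+:8][O-:9]`, which bears C6, N8 and O9, and partner B is `FC(F)(F)/[N:1]=[CH:7]/c1ccccc1`, which bears N1 and C7.

The step drawn here, read from left to right, is a 1,3-dipolar cycloaddition of a nitrile oxide to an imine.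

Two bonds form, C6-N1 and O9-C7. The product ring holds five atoms: C6, N8, O9, C7 and N1. As drawn, C6-N8 goes from triple to double, and N1-C7 drops to a single bond. So the questions on the board are these. How long are the new bonds at the saddle point, and how far has each come? Does one path lead there, or is there a stop on the way? Which partner gives electrons? What does it cost to bend each partner into shape? How high is the barrier, and where does the step end?

Geometry comes to us before energy. The optimised saddle point has a single imaginary frequency of 388i cm-1 and lengths of 2.02 Å for C6-N1 and 2.27 Å for O9-C7 at the transition state. The closed ring has C6-N1 measuring 1.42 Å at the product end of the path and O9-C7 measuring 1.43 Å. The path runs in one stage.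

How far has each new bond come? By bond order is meant the Wiberg bond order in the IAO basis, by charge the IAO charge, at B3LYP-D3(BJ)/def2-SVP. The bond order of C6-N1 at the transition state, 0.35, is larger than that of O9-C7, 0.23. C6-N1 stands at 34% of its change in bond order at the transition state, and O9-C7 stands at 25% of its change in bond order. On average the two forming bonds stand at 29% of their change in bond order, and the saddle point is early. Of the bonds present in the two partners, we have a bond order of 2.02 for C6-N8 at the transition state, a bond order of 1.52 for N1-C7 and a bond order of 1.37 for N8-O9.

Now, which partner gives electrons? The calculation places a net charge of 0.00 e on partner A at the transition state and a net charge of 0.00 e on partner B at the transition state. Turning to the frontier orbitals, the gap from the HOMO of partner B to the LUMO of partner A at B3LYP-D3(BJ)/def2-SVP, 5.8 eV, is larger than the gap from the HOMO of partner A to the LUMO of partner B at B3LYP-D3(BJ)/def2-SVP, 4.5 eV.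

Next we come to energies. What follows is electronic energy at ωB97M-V/def2-TZVP on geometries from B3LYP-D3(BJ)/def2-SVP in the gas phase wherever nothing else is named, with each barrier counted from the separated molecules. What does the bending cost each partner? The electronic distortion energy of partner B at B3LYP-D3(BJ)/def2-SVP in the gas phase, 3.9 kcal/mol, is smaller than that of partner A, 22.7 kcal/mol. Against that stands an electronic interaction energy of -19.4 kcal/mol between the two distorted partners at the transition state at B3LYP-D3(BJ)/def2-SVP in the gas phase. The 22.7 kcal/mol of electronic energy to distort partner A, the 3.9 kcal/mol of electronic energy to distort partner B and the electronic interaction energy of -19.4 kcal/mol between them add up to the barrier of 7.2 kcal/mol in electronic energy above the separated molecules at B3LYP-D3(BJ)/def2-SVP in the gas phase.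

How high is the barrier, then, on the energies we named a moment ago? Our working value is a barrier of 11.1 kcal/mol in electronic energy above the separated molecules at ωB97M-V/def2-TZVP//B3LYP-D3(BJ)/def2-SVP in the gas phase. And where does the step end? It closes with a -38.0 kcal/mol reaction energy in electronic energy between the separate, relaxed molecules of the two sides at ωB97M-V/def2-TZVP//B3LYP-D3(BJ)/def2-SVP in the gas phase.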